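Bonds to sort out in `COC(=O)[C:3]#[N+:4][S-:2].FC(F)(F)[C:1]#[CH:6]>>COC(=O)[c:3]1[n:4][s:2][cH:6][c:1]1C(F)(F)F`: C3-C1 and S2-C6 have to form, and nothing has to break outright, though the triple bonds C3-N4 and C1-C6 both end up as ring bonds.

Start with `COC(=O)[C:3]#[N+:4][S-:2]`. It is a chain of three atoms, C3, N4 and S2, with the methyl ester group on C3, a formal plus on N4 and a formal minus on S2. C3 and S2 are the two ends of that chain, and N4 in the middle takes no new bond. The other partner, `[CH:6]#[C:1]C(F)(F)F`, brings two carbons: C1 carries the trifluoromethyl group, C6 carries the one hydrogen, and the triple bond joins them.

Now the product. The drawn product holds a five-membered ring with one sulfur, one nitrogen and three carbons. Going round it: C3, N4, S2, C6, C1, and back to C3. Of the ring's five bonds, two are new and the other three were already there in the partners.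

Which end meets which? As drawn, S2 ends up on C6, the carbon with the hydrogen, and C3 ends up on C1, the carbon with the trifluoromethyl group. So the ester group and the trifluoromethyl group stand on neighbouring ring carbons, and the ring hydrogen stands on the carbon next to sulfur. Both formal charges are gone in the drawn product, and every atom of both partners is still there. The reaction as drawn goes straight from the two partners to the ring, with nothing drawn between them.

How high is the saddle point on the way to that ring?

Each number in a solvent rests on single points at the gas-phase geometries, in electronic energy at B3LYP-D3(BJ)/def2-SVP, and is set against the gas phase; the barrier is counted from the complex of the two partners; up to 0.5 kcal/mol counts as about the same. For this step, the calculation gives a barrier of 10.8 kcal/mol in the gas phase. With the conductor-like model, acetonitrile lowers the barrier by 0.3 kcal/mol; toluene lowers it by 0.2 kcal/mol: both count as about the same as in the gas phase. With SMD, acetonitrile leaves the barrier unchanged to the tenth of a kcal/mol; toluene raises it by 0.3 kcal/mol: both count as about the same as in the gas phase. The ester group on C3 and the trifluoromethyl group on C1 stay as drawn throughout. Which of the two continuum models is used, the conductor-like one or SMD, moves the barrier by no more than 0.5 kcal/mol for either solvent. By charge is meant the IAO charge. The labelled atoms are C3, N4 and S2 of the three-atom chain and C1 and C6 of the alkyne; C3-C1 and S2-C6 form at them, and the triple bonds C3-N4 and C1-C6 become ring bonds of the product. The labelled atoms bear 0.18 e more charge, whatever its sign, at the transition state than at the reactant end of the path. Take 100 steps computed alike whose labelled atoms bear over 0.10 e more charge, signs aside, at the transition state: acetonitrile in the conductor-like model lowers the barrier in 64 of them, leaves it about the same in 20 and raises it in 16; this step is among the 20 with about the same barrier; in SMD acetonitrile leaves this step's barrier about the same.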